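`[H]/N=[CH:4]\[NH:7][C:1](O)=[O:9]`

Question: what does replacing the hydrogen on C4 by a carbamoyl group do to the shift of C4 from N7 to O9?

One bond has to be made and one has to be given up. C4-O9 forms and N7-C4 breaks. In the drawn structures N7-C1 rises to a double bond and C1-O9 drops to a single bond. The reacting atoms C4, N7, C1 and O9 form a ring of four atoms at the transition state. The hydrogen member is `[H]/N=[CH:4]\[NH:7][C:1](O)=[O:9]>>[H]/N=[CH:4]\[O:9]/[C:1](O)=[N:7]/[H]`. The carbamoyl member is `[H]/N=[C:4](/C(N)=O)[NH:7][C:1](O)=[O:9]>>[H]/N=[C:4](/C(N)=O)[O:9]/[C:1](O)=[N:7]/[H]`. The one change sits on C4 itself, the atom that takes up the new bond to O9 and gives up the old bond to N7. Everything beyond that position is drawn alike in the two reactants.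

Three things are open. How high is each barrier? How long are the two bonds at C4 at each saddle point, and how far has each come? Where does each step end?

The energies need a convention: what follows is electronic energy at ωB97M-V/def2-TZVP on geometries from B3LYP-D3(BJ)/def2-SVP in the gas phase wherever nothing else is named, with each barrier counted from the minimum at the reactant end of the path. For the barriers, the calculation finds that going from the hydrogen member to the carbamoyl member raises the barrier in electronic energy above the minimum at the reactant end of the path at ωB97M-V/def2-TZVP//B3LYP-D3(BJ)/def2-SVP in the gas phase by 6.2 kcal/mol, from 57.3 kcal/mol to 63.5 kcal/mol.

Now the transition states, one bond at a time. The varied group stands on C4. The bond to ask about at the start is the new one to O9. In the optimised structures, C4-O9 at the transition state of the carbamoyl member, 1.71 Å, is shorter than that bond at the transition state of the hydrogen member, 1.82 Å. The old bond at the same carbon comes next, and here N7-C4 at the transition state of the carbamoyl member, 1.86 Å, is shorter than that bond at the transition state of the hydrogen member, 1.94 Å.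

Distances say where the atoms are; how much bonding has changed is a separate matter, and for it bond orders are Wiberg bond orders in the IAO basis, at B3LYP-D3(BJ)/def2-SVP. For the forming bond, the share of its change in bond order that C4-O9 has made at the transition state of the hydrogen member, 45%, is smaller than that at the transition state of the carbamoyl member, 53%. For the breaking bond, the share of its change in bond order that N7-C4 has made at the transition state of the hydrogen member, 62%, and that at the transition state of the carbamoyl member, 58%, are about the same. As to the place of the saddle point on the path, the transition state is central in both members.

Where does each step end? Computed between the two minima, the reaction energy in electronic energy between the minima at the two ends of the path at ωB97M-V/def2-TZVP//B3LYP-D3(BJ)/def2-SVP in the gas phase for the carbamoyl member, 32.6 kcal/mol, is higher than that for the hydrogen member, 23.8 kcal/mol.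

What remains is the link between the two quantities met at the outset. Which C4-O9 distance at the transition state goes with which barrier?

In this pair the lower barrier in electronic energy above the minimum at the reactant end of the path at ωB97M-V/def2-TZVP//B3LYP-D3(BJ)/def2-SVP in the gas phase goes with the longer C4-O9 distance at the transition state.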